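`N#CC[C:5](CC#N)=[S:4].C1CC1[C:2](=[O:1])[O:10][OH:8]`

Two bonds have to form here, S4-O8 and H8-O1, and two have to break, O8-H8 and O8-O10, and this is the step that asks for them: `N#CC[C:5](CC#N)=[S:4].C1CC1[C:2](=[O:1])[O:10][OH:8]>>N#CC[C:5](CC#N)=[S:4]=[O:8].C1CC1[C:2]([OH:1])=[O:10]`. As drawn, from left to right, this step is an oxidation of a thiocarbonyl compound at sulfur to a sulfine (a thiocarbonyl oxide) by a peracid.

Read the structures with me. On the left you have C5, doubly bonded to S4 and carrying two arms that each end in a cyano group. Beside it stands the peracid, with a three-membered ring on C2 and O1 doubly bonded to C2. O10 is bonded to C2, and O8 stands between O10 and H8. Where does O8 go? It leaves O10 and ends on S4. And H8? It leaves O8 and ends on O1. On the acid side, C2-O1 drops to a single bond and O10-C2 rises to a double bond.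

How high is the saddle point between these two sides, and how much does that height depend on the level you ask? The saddle point and the minima on both sides were optimised at B3LYP-D3(BJ)/def2-SVP, and every other level here is a single point on those structures. Unless something else is named, barriers are counted from the separated molecules and given in electronic energy, in the gas phase, at B3LYP-D3(BJ)/def2-SVP.

Start with the shifts, one basis set after another. Going from B3LYP-D3(BJ)/def2-SVP to B3LYP-D3(BJ)/def2-TZVP//B3LYP-D3(BJ)/def2-SVP, in electronic energy in the gas phase, moves the barrier, counted from the separated molecules, by 0.2 kcal/mol: the two values count as about the same. What about a third basis set? Going from B3LYP-D3(BJ)/def2-SVP to B3LYP-D3(BJ)/6-31G(d)//B3LYP-D3(BJ)/def2-SVP, in electronic energy in the gas phase, moves the barrier, counted from the separated molecules, by 0.4 kcal/mol: the two values count as about the same. Stay with that basis set for one further level. Going from B3LYP-D3(BJ)/def2-SVP to B3LYP/6-31G(d)//B3LYP-D3(BJ)/def2-SVP, in electronic energy in the gas phase, raises the barrier, counted from the separated molecules, by 3.8 kcal/mol. Now take a different functional. Going from B3LYP-D3(BJ)/def2-SVP to PBE0-D3(BJ)/def2-SVP//B3LYP-D3(BJ)/def2-SVP, in electronic energy in the gas phase, raises the barrier, counted from the separated molecules, by 3.6 kcal/mol. One level remains. Going from B3LYP-D3(BJ)/def2-SVP to M06-2X/def2-TZVP//B3LYP-D3(BJ)/def2-SVP, in electronic energy in the gas phase, raises the barrier, counted from the separated molecules, by 15.0 kcal/mol.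

So what are the barriers themselves? The level of the geometries shows a 9.5 kcal/mol barrier at B3LYP-D3(BJ)/def2-SVP in the gas phase, in electronic energy, above the separated molecules. Next comes a 9.7 kcal/mol barrier at B3LYP-D3(BJ)/def2-TZVP//B3LYP-D3(BJ)/def2-SVP in the gas phase, in electronic energy, above the separated molecules. Then you meet a 9.9 kcal/mol barrier at B3LYP-D3(BJ)/6-31G(d)//B3LYP-D3(BJ)/def2-SVP in the gas phase, in electronic energy, above the separated molecules. Beside it stands a 13.3 kcal/mol barrier at B3LYP/6-31G(d)//B3LYP-D3(BJ)/def2-SVP in the gas phase, in electronic energy, above the separated molecules. The list goes on with a 13.1 kcal/mol barrier at PBE0-D3(BJ)/def2-SVP//B3LYP-D3(BJ)/def2-SVP in the gas phase, in electronic energy, above the separated molecules. It closes with a 24.5 kcal/mol barrier at M06-2X/def2-TZVP//B3LYP-D3(BJ)/def2-SVP in the gas phase, in electronic energy, above the separated molecules.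

Now the reaction energies, in the same order. The calculation gives a reaction energy of -38.6 kcal/mol at B3LYP-D3(BJ)/def2-SVP in the gas phase, in electronic energy, between the separate, relaxed molecules of the two sides. Next comes a reaction energy of -51.3 kcal/mol at B3LYP-D3(BJ)/def2-TZVP//B3LYP-D3(BJ)/def2-SVP in the gas phase, in electronic energy, between the separate, relaxed molecules of the two sides, and then a reaction energy of -37.0 kcal/mol at B3LYP-D3(BJ)/6-31G(d)//B3LYP-D3(BJ)/def2-SVP in the gas phase, in electronic energy, between the separate, relaxed molecules of the two sides. You then read a reaction energy of -36.7 kcal/mol at B3LYP/6-31G(d)//B3LYP-D3(BJ)/def2-SVP in the gas phase, in electronic energy, between the separate, relaxed molecules of the two sides, and then a reaction energy of -39.9 kcal/mol at PBE0-D3(BJ)/def2-SVP//B3LYP-D3(BJ)/def2-SVP in the gas phase, in electronic energy, between the separate, relaxed molecules of the two sides. Closing the row stands a reaction energy of -49.5 kcal/mol at M06-2X/def2-TZVP//B3LYP-D3(BJ)/def2-SVP in the gas phase, in electronic energy, between the separate, relaxed molecules of the two sides. Outside that comparison, ωB97M-V/def2-TZVP, which benchmarks usually find more accurate, gives this step a barrier of 21.3 kcal/mol on the same geometries.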